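Student: How high is the barrier when `[H]/N=C(/C)NC=O` adds to `C#CC` to give `[H]/N=C(/C)N/C=C(/C)C=O`, and what does the saddle point look like?

Tutor: Let me answer by way of a forecast that was made from the drawings alone. The forecaster pictured a single four-membered ring in which every changing bond is reshuffled at once. To the forecaster, nothing outside that ring would help the exchange. The forecaster reasoned that such a ring should give poor orbital overlap, and that the bond from nitrogen to the formyl carbon should be strengthened by conjugation that would have to be given up. On that reasoning it expected a high barrier, which it thought would be offset only slightly by the formation of a conjugated product. The forecaster judged that the saddle point would be central. It expected the new carbon-carbon contact to be still long there, and it expected the bond from nitrogen to the formyl carbon to be stretched beyond an ordinary single bond.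

Now set the drawings side by side yourself; the whole step is `[H]/N=C(/C)[NH:4][CH:2]=O.C[C:6]#[CH:8]>>[H]/N=C(/C)[NH:4]/[CH:8]=[C:6](/C)[CH:2]=O`. In the reactant, N4 carries the formyl carbon C2. In the product, C2 sits on the methyl-bearing carbon C6, and N4 is attached to C8. So C6-C2 forms, N4-C8 forms and N4-C2 breaks. The reacting atoms N4, C2, C6 and C8 make up a ring of four atoms at the transition state. The triple bond of the alkyne is drawn as a double bond in the product.

Next comes the geometry. The calculation places C6-C2 at 1.80 Å and N4-C8 at 2.04 Å and N4-C2 at 1.57 Å at the transition state. To judge how far each bond has changed we need a convention: the bond orders are of Wiberg's kind, in the IAO basis and the charges are IAO charges, at B3LYP-D3(BJ)/def2-SVP on the data set's geometries. On the new carbon-carbon bond, C6-C2 stands at 51% of its change in bond order at the transition state. On the two bonds at nitrogen, N4-C8 stands at 31% of its change in bond order, and N4-C2 stands at 33% of its change in bond order. For the ring as a whole, on average the three forming and breaking bonds stand at 38% of their change in bond order. The calculation also gives C6-C8 with a bond order of 2.20.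

Then the energies, and here too a convention is needed: unless something else is named, an energy here is an electronic energy at B3LYP-D3/TZVP in the gas phase, and a barrier is counted from the separate reactants, each as the data set optimised it on its own. The energies are the RGD1 data set's own, at B3LYP-D3/TZVP; the set assigned the saddle point to this reaction with a trained classifier and reports no path followed from it at a DFT level; bond orders and charges are ours, at B3LYP-D3(BJ)/def2-SVP on the data set's geometries. For the forward direction the calculation gives a barrier of 55.3 kcal/mol in electronic energy at B3LYP-D3/TZVP in the gas phase (above the separate reactants, each as the data set optimised it on its own). Comparing the two sides, it gives a reaction energy of -33.6 kcal/mol in electronic energy at B3LYP-D3/TZVP in the gas phase (between the molecules of the two sides, each as the data set optimised it on its own). For the way back it gives a reverse barrier of 88.9 kcal/mol in electronic energy at B3LYP-D3/TZVP in the gas phase (above the product as the data set optimised it on its own).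

That leaves the verdicts, item by item. On the height of the climb: the blind forecast of 44.0 kcal/mol for the barrier in electronic energy at B3LYP-D3/TZVP in the gas phase (above the separate reactants, each as the data set optimised it on its own) came out 11.3 kcal/mol too low. On where the saddle point lies: the blind forecast that the transition state would be central does not hold: the saddle point is early. On the new carbon-carbon contact: the blind forecast of 2.05 Å for C6-C2 at the transition state came out 0.25 Å too long. On the bond that nitrogen gives up: the forecast of 1.80 Å for N4-C2 came out 0.23 Å too long.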